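Let us put the step on the board: `Brc1ccc([C:9]2=[CH:2][C@H:4]([SiH3:3])[CH:8]=[CH:1]2)cc1>>Brc1ccc([C:9]2=[CH:1][C@@H:8]([SiH3:3])[CH:4]=[CH:2]2)cc1`.

On seeing these two structures the forecaster reasoned that C9 stood two bonds from the carbon the silyl group leaves and two bonds from the carbon it reaches. The forecaster concluded that reactant and product should be one compound apart from the sense of the stereocentre.

As drawn, from left to right, this step is a [1,5]-sigmatropic shift of a silyl group around a cyclopentadiene ring.

Let us read the drawing slowly before we go back to that line of thought. The ring holds five carbons and carries a bromophenyl group. On the left the silyl group sits on C4, whose ring neighbours are C2 and C8, and the bromophenyl group sits on C9. On the right the silyl group sits on C8, and the bromophenyl group is still on C9. Si3-C8 forms and Si3-C4 breaks in the same step. C4-C2 rises to a double bond, and C1-C9 rises to a double bond. C8-C1 drops to a single bond, and C9-C2 drops to a single bond. That is what the drawing gives us.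

So what did the forecaster make of it? The forecaster reasoned that the energy surface should be symmetric. It pictured the silicon bridging C4 and C8 with two equal, partially formed bonds. The forecaster argued that a large, electropositive silicon with a long, polarisable bond to carbon should suit this kind of shift. It expected the silicon to stabilise the charge of an allyl-like fragment beneath it. The forecaster judged that the bromophenyl group on C9 should take no direct part. It expected that group to conjugate with the diene and to lower the barrier by a small amount. The forecaster concluded with one figure for the barrier on these points. For the lengths, the forecaster assumed that a normal silicon-carbon single bond would be the place to start. It reasoned that the bond to C4 and the bond to C8 should both be stretched and be equal by symmetry. The forecaster concluded that equal bonds and a degenerate profile should make the transition state central.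

Now we turn to the calculation and begin with the geometry. The transition state carries a single imaginary frequency of 371i cm-1, and the path runs in one stage.

We start at the left of the board with Si3-C4 measuring 1.92 Å at the reactant end of the path. We move up the path to Si3-C4 measuring 2.16 Å at the transition state. The forecast of 2.25 Å for Si3-C4 is 0.09 Å longer than the calculated value and counts as a hit.

Now the new bond at the other ring carbon: the optimised structure has Si3-C8 measuring 2.16 Å. On this one, the forecast of 2.25 Å for Si3-C8 is 0.09 Å longer than the calculated value and counts as a hit. Si3-C8 at the transition state, 2.16 Å, and Si3-C4, 2.16 Å, are about the same. At the right of the board we land on Si3-C8 measuring 1.92 Å at the product end of the path.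

How far have the bonds come at the top of the path? For that we need a scale: by bond order is meant the Wiberg bond order in the IAO basis, by charge the IAO charge, at B3LYP-D3(BJ)/def2-SVP. The two bonds to silicon show a bond order of 0.42 for Si3-C8 at the transition state and a bond order of 0.43 for Si3-C4. Around the ring, the two bonds away from C9 show a bond order of 1.35 for C4-C2 and a bond order of 1.35 for C8-C1. The pair that meets at C9 shows a bond order of 1.39 for C1-C9 and a bond order of 1.39 for C9-C2.

Let us set the silicon bonds against the two ends of the path: Si3-C8 stands at 50% of its change in bond order, and Si3-C4 stands at 50% of its change in bond order. The motion across the top gives us a second view, where of the stretching of the two forming and breaking bonds in the imaginary mode, Si3-C8 makes up 50%, and of the stretching of the two forming and breaking bonds in the imaginary mode, Si3-C4 makes up 50%. The blind forecast that the transition state would be central holds: the transition state is central.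

That leaves the energies, and we fix their convention here: unless something else is named, an energy here is an electronic energy at B3LYP-D3(BJ)/def2-TZVP on geometries from B3LYP-D3(BJ)/def2-SVP in the gas phase, and a barrier is counted from the minimum at the reactant end of the path. For the step as a whole we write down a reaction energy in electronic energy between the minima at the two ends of the path at B3LYP-D3(BJ)/def2-TZVP//B3LYP-D3(BJ)/def2-SVP in the gas phase that comes to -0.1 kcal/mol.

How high is the pass? On the board goes a barrier of 14.1 kcal/mol in electronic energy above the minimum at the reactant end of the path at B3LYP-D3(BJ)/def2-TZVP//B3LYP-D3(BJ)/def2-SVP in the gas phase.

The blind forecast of 14.0 kcal/mol for the barrier in electronic energy above the minimum at the reactant end of the path at B3LYP-D3(BJ)/def2-TZVP//B3LYP-D3(BJ)/def2-SVP in the gas phase lies 0.1 kcal/mol under the calculated value and counts as a hit.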